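What exactly is drawn? `OC([C@H:7](Oc1nc2cc(Cl)ccc2nc1)C)=O.c1c2C(=O)[N:3]([O:9])C(=O)c2ccc1>>c1c(Cl)ccc2ncc(nc12)O[C:7](C)C(O)=O.O=C1c2ccccc2C(=O)[N:3]1[OH:9]`. On the left, C7 bears a methyl group, an ether oxygen, a carboxylic acid group and H7, while O9 is bonded to N3 and carries no hydrogen. On the right, the former H7 is bonded to O9. C7-H7 breaks and H7-O9 forms. Read left to right, the step is a hydrogen atom transfer to the phthalimide N-oxyl radical.

Two things have to be known: how high the barrier stands, and how long the two changing bonds are at the saddle point. What can be argued from the structures alone? The forecaster saw the structures, the bonds that change, the method and what was asked, and no number. The forecaster reasoned that the radical at C7 should be well stabilised, with the ether oxygen donating a lone pair and the acid carbonyl accepting spin density. The forecaster judged the C7-H7 bond to be weak, about as strong as the oxygen-hydrogen bond formed at O9. The forecaster argued that the electrophilic oxygen should prefer an electron-rich hydrogen, but that the acid group should withdraw electron density from C7. The forecaster reasoned that the ether lone pair would be partly drawn into the electron-poor ring. The forecaster concluded that these effects would raise the barrier somewhat. The forecaster assumed that lost zero-point energy would lower the barrier and that a tighter transition state would count slightly against it. The forecaster pictured a nearly central transition state. The forecaster expected H7-O9 to be the shorter of the two bonds there, reasoning from the smaller radius of oxygen.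

Each of these claims needs a number to test it. Energies and coordinates were computed with a neural network potential named OrbMol v2. The potential was trained to match ωB97M-V with def2-TZVPD. A small network taught on like steps at the potential's target DFT level adjusted the electronic energies and left the geometries unchanged. Gas-phase free energy (298 K and 1 atm, low modes treated after Grimme) is meant, measured from the complex of both partners.

Take the bond that breaks: the calculation finds C7-H7 of length 1.09 Å at the reactant end and C7-H7 measuring 1.36 Å in the transition state. The guess of 1.31 Å for C7-H7 proved 0.05 Å too short.

The bond that forms needs the same scrutiny, and the optimised structures show H7-O9 measuring 0.97 Å at the product end of the path and H7-O9 measuring 1.19 Å at the saddle point. The forecast of 1.21 Å for H7-O9 came out 0.02 Å too long.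

Does the bond between N3 and O9 stay as it is? The three structures give N3-O9 at 1.25 Å at the reactant end of the path, N3-O9 measuring 1.32 Å at the transition state and N3-O9 measuring 1.36 Å at the product end.

What does the step cost between its two sides? The computed balance is a reaction energy of 8.6 kcal/mol from the first minimum to the last, where the products remain together as one complex. At this level, and measured between the complexes, the step lies further uphill than the forecaster's guess of about equal bond strengths implied.

That leaves the question of the climb itself, and the calculation reports a barrier of 22.5 kcal/mol; the blind forecast of 15.0 kcal/mol for the barrier came out 7.5 kcal/mol too low. Just one starting conformer and arrangement of the partners was followed. A hydrogen bond that is not drawn joins the former H7 to a hydroxyl oxygen at the end. The correction enters the electronic energy only, and the thermal terms are the potential's own.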